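Student: In `N#[C:8][CH2:7][C:5]1([OH:4])CC1`, how does the hydroxyl group end up on the cyano carbon, and in what sequence do the bonds change?

Tutor: Begin with the ring of atoms in which everything happens. It has four members: O4, C5, C7 and C8. In the starting molecule, written with its labels as `N#[C:8][CH2:7][C:5]1([OH:4])CC1`, three sides of that ring are already bonds. O4 is the hydroxyl oxygen and sits on C5, a carbon of the cyclopropane ring. C5 carries the methylene carbon C7, and C7 carries the cyano carbon C8. The fourth side, between O4 and C8, is open.

Now look at the products, `C1C[C:5]1=[CH2:7]` and `N#[C:8][OH:4]`. The oxygen has moved to the cyano carbon, so O4-C8 forms. The two fragments part, so C7-C8 breaks and O4-C5 breaks. What stays between C5 and C7 is drawn as a double bond: C5-C7 rises to a double bond. The three-membered carbon ring is carried through untouched, and so is the triple bond to nitrogen.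

That leaves questions which the drawings alone leave open. Where on the way does the transition state lie? Do the three bonds of the four-membered ring change as one, or does one of them wait? And how high is the climb?

Two conventions come before any number. For the bonds, by bond order is meant the Wiberg bond order in the IAO basis. For the energies, energies are given in electronic energy at B3LYP-D3(BJ)/def2-SVP in the gas phase, unless something else is named, and a barrier is counted from the minimum at the reactant end of the path.

Let us walk along the path and stop at the top. The things to look at there are how close the oxygen has come to the cyano carbon, how much hold it keeps on C5, and whether the cyano group is still attached to the methylene carbon. In the calculation, 44% into the stretch of the path in which the bonds change, the electronic energy at B3LYP-D3(BJ)/def2-SVP in the gas phase stands at 86.0 kcal/mol above the minimum at the reactant end of the path; O4-C8 is 1.50 Å long (bond order 0.73), C7-C8 is 1.61 Å long (0.79), O4-C5 is 1.93 Å long (0.41). This stop is the saddle point itself: the transition state comes at 44% of the stretch of the path in which the bonds change.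

Compare the three bond orders at that point for yourself, and then ask about the sequence over the whole path. For the two bonds at oxygen, along the path O4-C8 and O4-C5 change together. For the bond that holds the cyano group to the methylene carbon, along the path O4-C8 changes before C7-C8.

Next, go almost to the product end and look at the same three distances again, with an eye on what remains between C7 and C8. There, 98% into the stretch of the path in which the bonds change, the electronic energy at B3LYP-D3(BJ)/def2-SVP in the gas phase stands at 57.1 kcal/mol above the minimum at the reactant end of the path; O4-C8 is 1.31 Å long (bond order 1.12), C7-C8 is 2.25 Å long (0.12), O4-C5 is 2.49 Å long (0.02).

Finally, the height of the climb. The path itself has a barrier of 86.0 kcal/mol in electronic energy above the minimum at the reactant end of the path at B3LYP-D3(BJ)/def2-SVP in the gas phase. A single-point energy on the same geometries yields a barrier of 93.0 kcal/mol in electronic energy above the minimum at the reactant end of the path at ωB97M-V/def2-TZVP//B3LYP-D3(BJ)/def2-SVP in the gas phase.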